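Look at the reacting atoms and at what sits on them. In `C/[CH:5]=[CH:7]\O`, C5 and C7 are joined by a double bond; C5 carries a methyl group and C7 a hydroxyl group. In `C=[C:1](C)[NH:2]N`, C1 carries a methyl group and a methylene end, and it is bonded to N2, which carries an amino group. Now set the two molecules beside the product: `C/[CH:5]=[CH:7]\O.C=[C:1](C)[NH:2]N>>C=[C:1](C)[C@H:5](C)[C@H:7](O)[NH:2]N`. What has to happen? C1-C5 forms and N2-C7 forms, N2-C1 breaks, and C7-C5 drops to a single bond. You can read off the drawing that N2 has moved from C1 to C7 and that C1 is now bonded to C5.

At the saddle point the reacting atoms form a ring of four atoms: C1, C5, C7 and N2. That saddle point and the minima on both sides were optimised at B3LYP-D3(BJ)/def2-SVP in the gas phase; every other level you meet here is a single point on those geometries.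

Two questions are open. What happens to the barrier when you change the level and leave the structures alone? And how high is it at each level? To talk about energies you need a convention: barriers are counted from the separated molecules; unless something else is named they are given in electronic energy, in the gas phase, at B3LYP-D3(BJ)/def2-SVP.

Begin with the dispersion term: at B3LYP-D3(BJ)/def2-SVP, in electronic energy, the D3(BJ) dispersion term lowers the barrier, counted from the separated molecules, by 8.5 kcal/mol. What about the next level? Going from B3LYP-D3(BJ)/def2-SVP to M06-2X/def2-TZVP//B3LYP-D3(BJ)/def2-SVP, in electronic energy in the gas phase, raises the barrier, counted from the separated molecules, by 4.7 kcal/mol. And the one after it? Going from B3LYP-D3(BJ)/def2-SVP to ωB97M-V/def2-TZVP//B3LYP-D3(BJ)/def2-SVP, in electronic energy in the gas phase, raises the barrier, counted from the separated molecules, by 4.0 kcal/mol.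

That leaves the barriers themselves. Where do they stand? In the calculation, keeping the structures of the saddle point and of the minima on both sides as B3LYP-D3(BJ)/def2-SVP gave them, the barrier in electronic energy above the separated molecules in the gas phase is 57.7 kcal/mol at B3LYP-D3(BJ)/def2-SVP, 66.2 kcal/mol at B3LYP/def2-SVP, 62.4 kcal/mol at M06-2X/def2-TZVP and 61.7 kcal/mol at ωB97M-V/def2-TZVP.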